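Take this step as drawn, and read off with me which groups sit on or next to the reacting atoms: `C[C:10]#[N+:3][N-:4][C:2](C(F)(F)F)=[C:9](C)[CH3:1]>>C/[CH:10]=[N:3]/[N:4]=[C:2](/C(F)(F)F)[C:9](C)=[CH2:1]`. As drawn, from left to right, this step is a [1,6] shift of hydrogen from a methyl group, cis to the dipole on the far carbon of the vinyl group, to the nitrile carbon of an N-vinyl nitrile imine, giving an azine. This shift is one of two rival steps of this nitrile imine, and this calculation does not show it to beat the other, ring closure to a 4H-pyrazole. On the left stands the nitrile imine `C[C:10]#[N+:3][N-:4][C:2](=[C:9](C)[CH3:1])C(F)(F)F`, neutral overall, with a formal plus on N3 and a formal minus on N4. What sits at C10? A methyl group, and a triple bond joins C10 to N3. Which carbon gives up the hydrogen? That is C1, one of the two methyl carbons on C9. C2 carries the trifluoromethyl group, and a double bond joins it to C9. How far apart are the two carbons that trade H1? Count along the chain C1, C9, C2, N4, N3, C10: you reach six atoms, with C1 and C10 at its two ends. On the right stands the azine `[CH2:1]=[C:9](C)/[C:2](=[N:4]\[N:3]=[CH:10]\C)C(F)(F)F`, which has no formal charges. Which bonds are new, and which are gone? H1-C10 forms and H1-C1 breaks, and those are the two bonds to hydrogen that you need to follow. What happens along the chain between them? C1-C9 rises to a double bond, C9-C2 drops to a single bond, C2-N4 rises to a double bond, and N3-C10 goes from a triple bond to a double bond. C1, with two hydrogens left, is now a methylene end. The level is B3LYP-D3(BJ)/def2-SVP in the gas phase, for geometries and harmonic frequencies too; for both reaction energies the reactant side's energy is taken off the product side's: a difference between the reactant and the product, each at its lowest located minimum; the class is one in which one molecule becomes another; each species counts as an ideal gas at 1 atm, 298.15 K; what is called the entropy term is minus the temperature times the change of entropy: plus where entropy is lost, minus where it is gained. In electronic energy the reaction energy is -18.9 kcal/mol, in free energy -16.8 kcal/mol: this step's correction comes to +2.1 kcal/mol. By itself the entropy term is +1.9 kcal/mol: no molecule is gained or lost, so almost none of the free motion becomes vibration, or vibration free motion; zero-point energy and thermal enthalpy make up the other +0.2 kcal/mol of the correction. Whatever the class, over 17,607 computed steps in which one molecule becomes another, the largest with 26 non-hydrogen atoms, the corrections have +0.1 kcal/mol as their median, and four in five of them lie from -1.6 kcal/mol to +3.1 kcal/mol; for any such step of a class not counted here the rule by the count of molecules lets the electronic reaction energy stand as the estimate; margin 3.0 kcal/mol. Narrowed to this class (99 counted steps) the median correction is +1.4 kcal/mol and four in five fall between +0.6 kcal/mol and +2.5 kcal/mol; the step told here stands inside that range. To estimate the reaction energy in free energy of a further step of this class, add 1.4 kcal/mol to its electronic reaction energy and allow a margin of 1.1 kcal/mol (how far that range reaches from its median: at least four in five of the counted steps stay within that margin); a margin here is on the correction alone, not on the reaction energy's own accuracy; a class whose margin is over half of its median (1.1 kcal/mol on 1.4 kcal/mol) settles the correction's sign in four cases of five and leaves its size between +0.6 kcal/mol and +2.5 kcal/mol: the sign carries over, the amount does not. This step by the count of molecules: -18.9 kcal/mol unchanged, against -16.8 kcal/mol from the calculation, a gap of 2.1 kcal/mol, inside the count's margin of 3.0 kcal/mol. By the class's rule the estimate is -18.9 kcal/mol plus 1.4 kcal/mol, or -17.5 kcal/mol: a gap of 0.7 kcal/mol to the computed -16.8 kcal/mol, inside that rule's margin of 1.1 kcal/mol; here the class's rule comes nearer.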